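`CC(=O)/[CH:7]=[N+:5](/C)[O-:8].O=[N+]([O-])[CH:2]=[CH2:6]`

Trust nothing about this reaction until each claim has a number beside it. Begin with the ring of five atoms in which the bonds change: C7, N5 and O8 from one partner, C2 and C6 from the other. The first partner is `CC(=O)/[CH:7]=[N+:5](/C)[O-:8]`, in which C7 carries an acetyl group and a double bond to N5, N5 carries a methyl group and a formal positive charge, and O8 carries the formal negative charge. The second partner is `O=[N+]([O-])[CH:2]=[CH2:6]`, where C2 bears the nitro group and C6 is the methylene end. The product is `CC(=O)[C@@H:7]1[N:5](C)[O:8][C@H:2]([N+](=O)[O-])[CH2:6]1`, a saturated ring of five atoms. Reading one drawing against the other, two bonds form: C7-C6 is a new bond, and O8-C2 is a new bond. C7-N5 drops to a single bond, and C6-C2 drops to a single bond. The transition state has the exo shape, with the first partner s-trans.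

The drawings settle what changes. They are silent on three things. Do the two new bonds grow side by side, or one after the other? Where on the path does the top of the energy lie? How high is it?

To ask about energies at all, a convention has to be fixed: the level is B3LYP-D3(BJ)/def2-SVP in the gas phase and the energies are given in electronic energy, unless something else is named; a barrier is counted from the complex of the two partners. To ask how far a bond has come, a measure is needed as well: bond orders are Wiberg bond orders in the IAO basis and charges are IAO charges.

Now walk the path from the reactant end. What has to be known at the start of the stretch is how far apart the two pairs of atoms stand, and what the energy is there. In the calculation, 2% into the stretch of the path in which the bonds change, the electronic energy at B3LYP-D3(BJ)/def2-SVP in the gas phase stands at 3.7 kcal/mol above the complex of the two partners; C7-C6 is 2.62 Å long (bond order 0.08), O8-C2 is 2.53 Å long (0.07).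

Where is the top? According to the computed path, the transition state comes at 43% of the stretch of the path in which the bonds change. The height there is an 11.4 kcal/mol barrier in electronic energy above the complex of the two partners at B3LYP-D3(BJ)/def2-SVP in the gas phase. A sceptic asks for a second opinion on the same geometries, and that comes out as a 14.0 kcal/mol barrier in electronic energy above the complex of the two partners at ωB97M-V/def2-TZVP//B3LYP-D3(BJ)/def2-SVP in the gas phase.

Next, look just beyond the top, on the product side. The things to inspect are again the two distances, carbon to carbon and oxygen to carbon, each with its bond order, and the energy beside them. The optimised path has it that 48% into the stretch of the path in which the bonds change, the electronic energy at B3LYP-D3(BJ)/def2-SVP in the gas phase stands at 10.8 kcal/mol above the complex of the two partners; C7-C6 is 1.96 Å long (bond order 0.56), O8-C2 is 2.12 Å long (0.37).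

One question is still open: is there a sequence in the two new bonds over the whole stretch, or none? A single point cannot decide that; the bond orders must be followed from end to end. Followed in this way, along the path O8-C2 lags behind C7-C6.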